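Notes for later, one step, the whole reaction as drawn: `O=S(=O)(c1ccccc1)[CH:4]=[N+:7]=[N-:8].N#CC[C:3]#[CH:1]>>N#CC[C:3]1=[CH:1][N:8]=[N:7][C@H:4]1S(=O)(=O)c1ccccc1`.

On seeing these structures the forecaster thought that the barrier would come from bending two linear pieces into a ring, with some stabilisation from the frontier orbitals.

The step drawn here, read from left to right, is a 1,3-dipolar cycloaddition of a diazo compound to an alkyne.

Partner A is `[N-:8]=[N+:7]=[CH:4]S(=O)(=O)c1ccccc1`, which bears C4, N7 and N8, and partner B is `[CH:1]#[C:3]CC#N`, which bears C1 and C3.

Reading the drawing comes next. C4 is the diazo carbon. It carries one hydrogen and the sulfonyl group, and the sulfur also bears a phenyl ring. N7 is the middle nitrogen and N8 the terminal one. C1 is the terminal alkyne carbon, and C3 is the internal one, which carries the cyanomethyl group. Two bonds form, C4-C3 and N8-C1, and the drawn product is a five-membered ring running C4, C3, C1, N8, N7 and back to C4. In that ring C4-N7 drops to a single bond, and C3-C1 drops from a triple to a double bond. The diazo carbon is joined to the substituted alkyne carbon, and the sulfonyl group stays on C4.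

The forecaster reasoned that the sulfonyl group would pull electron density out of the diazo carbon. It reasoned that this carbon would then be less assisted in its pairing with C3. The forecaster judged the alkyne essentially unactivated, with a cyanomethyl group that should be only inductively withdrawing. The forecaster concluded that both groups would work against a fast reaction; it inferred a figure for the barrier from that. The forecaster assumed that the two new bonds would be unequal at the saddle point. It reasoned that the carbon-carbon bond would be the stronger interaction and that it should be the shorter one, with the nitrogen-carbon bond to C1 somewhat longer. The forecaster pictured the ring atoms as partly distorted, and it concluded that the transition state should be central.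

Now the calculation. The stationary point between the two sides has a single imaginary frequency of 447i cm-1, and the path has a single stage. The reacting atoms form a ring of five atoms there. Of the stretching of the two forming bonds in the imaginary mode, C4-C3 makes up 57%, and of the stretching of the two forming bonds in the imaginary mode, N8-C1 makes up 43%.

Where do the two new bonds have to arrive? The optimised product ring has C4-C3 at 1.49 Å at the product end of the path and N8-C1 at 1.42 Å. Now the bond at the sulfonyl-bearing carbon, back at the top of the path: the saddle-point structure has C4-C3 at 2.28 Å at the transition state. The forecast of 2.25 Å for C4-C3 is 0.03 Å shorter than the calculated value and counts as a hit. Then the bond at the terminal nitrogen, where the same structure has N8-C1 at 2.28 Å. The forecast of 2.35 Å for N8-C1 is 0.07 Å longer than the calculated value and counts as a hit.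

A convention for the next lines: by bond order is meant the Wiberg bond order in the IAO basis, by charge the IAO charge, at B3LYP-D3(BJ)/def2-SVP. The two new bonds stand at C4-C3 with a bond order of 0.29 at the transition state and N8-C1 with a bond order of 0.27. Of the bonds already present in the partners, the structure keeps C4-N7 with a bond order of 1.29, C3-C1 with a bond order of 2.57 and N8-N7 with a bond order of 2.29. Measured against the whole path, C4-C3 stands at 28% of its change in bond order, and N8-C1 stands at 24% of its change in bond order. The two forming bonds have made 26% of their change in bond order on average. On the look of the transition state, the blind forecast that the transition state would be central does not hold: this is an early transition state.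

Next, the orbitals of the separate molecules. Partner A has the HOMO of partner A at -7.0 eV at B3LYP-D3(BJ)/def2-SVP and the LUMO of partner A at -2.5 eV at B3LYP-D3(BJ)/def2-SVP. Partner B has the HOMO of partner B at -8.1 eV at B3LYP-D3(BJ)/def2-SVP and the LUMO of partner B at 0.0 eV at B3LYP-D3(BJ)/def2-SVP. Which orbital pair lies closer? The gap from the HOMO of partner B to the LUMO of partner A at B3LYP-D3(BJ)/def2-SVP, 5.6 eV, is smaller than the gap from the HOMO of partner A to the LUMO of partner B at B3LYP-D3(BJ)/def2-SVP, 7.0 eV. Then the charge passing between the two molecules: partner A has given up 0.08 e of charge at the transition state, and partner B has taken up 0.08 e of charge at the transition state.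

Now the energies, with one convention for all of them: barriers are counted from the separated molecules; unless something else is named they are given in electronic energy, in the gas phase, at ωB97M-V/def2-TZVP//B3LYP-D3(BJ)/def2-SVP. What does it cost to bring each molecule into its saddle-point shape? The electronic distortion energy of partner B at B3LYP-D3(BJ)/def2-SVP in the gas phase, 10.2 kcal/mol, is smaller than that of partner A, 19.5 kcal/mol. The 19.5 kcal/mol of electronic energy to distort partner A, the 10.2 kcal/mol of electronic energy to distort partner B and the electronic interaction energy of -20.7 kcal/mol between them add up to the barrier of 9.0 kcal/mol in electronic energy above the separated molecules at B3LYP-D3(BJ)/def2-SVP in the gas phase.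

How does a continuum medium touch that number? Going from the gas phase to the SMD (solvation model based on density) continuum model of toluene at B3LYP-D3(BJ)/def2-SVP, in electronic energy, raises the barrier, counted from the separated molecules, by 1.5 kcal/mol. Second case: going from the gas phase to the SMD (solvation model based on density) continuum model of acetonitrile at B3LYP-D3(BJ)/def2-SVP, in electronic energy, raises the barrier, counted from the separated molecules, by 2.6 kcal/mol.

The end of the path is worth a line too. Closing the ring comes with a reaction energy in electronic energy between the separate, relaxed molecules of the two sides at ωB97M-V/def2-TZVP//B3LYP-D3(BJ)/def2-SVP in the gas phase that comes to -58.2 kcal/mol.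

Last question: how high is the climb? Keeping the structures of the saddle point and of the minima on both sides as B3LYP-D3(BJ)/def2-SVP gave them, the barrier in electronic energy above the separated molecules in the gas phase is 9.0 kcal/mol at B3LYP-D3(BJ)/def2-SVP, 7.7 kcal/mol at B3LYP-D3(BJ)/6-31G(d), 14.5 kcal/mol at ωB97X-D/6-311+G(d,p), 13.6 kcal/mol at ωB97X-D/def2-SVP and 16.2 kcal/mol at ωB97M-V/def2-TZVP. The blind forecast of 20.5 kcal/mol for the barrier in electronic energy above the separated molecules at ωB97M-V/def2-TZVP//B3LYP-D3(BJ)/def2-SVP in the gas phase lies 4.3 kcal/mol over the calculated value.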